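Take this reaction and read the groups off it before anything else: `C=C[C:4]#[N+:7][O-:5].C/[CH:1]=[CH:2]/C=O>>C=C[C:4]1=[N:7][O:5][C@@H:2](C=O)[C@@H:1]1C`. What stands on the left? A nitrile oxide: a chain of three atoms, C4, N7 and O5, with a triple bond between C4 and N7 and a single bond between N7 and O5. N7 carries a formal plus charge and O5 a formal minus charge. C4 carries a vinyl group, and its double bond is the one other multiple bond in that molecule. What about the partner? It is a four-carbon aldehyde with one double bond between carbons, C1-C2. C1 carries a methyl group and a hydrogen, C2 carries the aldehyde group and a hydrogen, and the two groups stand trans across the double bond. The two ends of the alkene are different, so you have to ask which end meets which end of the chain.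

Now look at the right-hand side. C4 is bonded to C1, the carbon with the methyl group, and O5 is bonded to C2, the carbon with the aldehyde group. Read round the new ring and you pass C4, N7, O5, C2 and C1: five atoms, closed by the two new bonds. C4 and N7 are joined by a double bond now, C1 and C2 by a single bond, and the formal charges are gone. C1 and C2 are both stereocentres as drawn, each with its hydrogen. The vinyl group still stands on C4 with its double bond intact, the methyl group on C1 and the aldehyde group on C2. The calculation locates one saddle point for this step, where the reacting atoms form a ring of five atoms and the aldehyde's carbonyl group lies s-cis to the reacting C1-C2 double bond. How high is the barrier at that saddle point?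

Energies are electronic, at B3LYP-D3(BJ)/def2-SVP; the barrier is counted from the complex of the two partners; each number in a solvent rests on single points at the gas-phase geometries and is set against the gas phase; 0.5 kcal/mol or less counts as about the same. For this step the calculation gives a barrier of 15.0 kcal/mol in the gas phase. The conductor-like model lowers the barrier by 1.0 kcal/mol in acetonitrile and lowers it by 0.5 kcal/mol in toluene: the second counts as about the same as in the gas phase. SMD lowers the barrier by 1.0 kcal/mol in acetonitrile and raises it by 0.1 kcal/mol in toluene: the second counts as about the same as in the gas phase. For toluene SMD leaves the barrier 0.6 kcal/mol above the conductor-like model's, the larger of the two gaps between the models. Charges are IAO charges. The labelled atoms are C4, N7 and O5 of the chain and C1 and C2 of the alkene, and at them C4-C1 and O5-C2 form, C4-N7 drops to a double bond and C1-C2 drops to a single bond. The labelled atoms bear 0.13 e less charge, whatever its sign, at the transition state than at the reactant end of the path. Take 100 steps computed alike whose labelled atoms bear over 0.10 e less charge, signs aside, at the transition state: acetonitrile in the conductor-like model lowers the barrier in 31 of them, leaves it about the same in 36 and raises it in 33; this step is among the 31 with the lower barrier; in SMD acetonitrile lowers this step's barrier.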